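How high is the barrier of the step below, and which number does the word barrier stand for?

In `C[N:9]=[N+:6]=[N-:3].C/[CH:5]=[CH:4]/C>>C[N:9]1[N:6]=[N:3][C@@H:4](C)[C@@H:5]1C` a methyl group sits on N9 at one end of the azide, N3 at the other end carries no group, and C4 and C5 each bear one methyl group and one hydrogen, trans across the double bond. As drawn, from left to right, this step is a 1,3-dipolar cycloaddition of an azide to an alkene. N9-C5 and N3-C4 are the new bonds, C5-C4 drops to a single bond, N9-N6 drops to a single bond, and a five-membered ring closes.

The forecaster reasoned that neither partner had an activating group, so it judged that the step would get little electronic acceleration. The forecaster expected the methyl groups on C4 and C5 to add somewhat to the barrier. It thought the methyl group on N9 should have a small effect. It concluded that the step should have the barrier of an unactivated addition. For the reaction energy, the forecaster expected the exchange of two pi bonds for two new carbon-nitrogen sigma bonds to be strongly favourable. It expected the new ring and the lost stabilisation of the azide to offset part of that gain. It concluded that the adduct should lie clearly below the reactants.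

For the numbers that follow, the level is ωB97M-V/def2-TZVP//B3LYP-D3(BJ)/def2-SVP in the gas phase, the energies are given in electronic energy and a barrier is counted from the separated molecules, unless something else is named. The calculation finds a barrier that comes to 21.1 kcal/mol above the separated molecules, in electronic energy at ωB97M-V/def2-TZVP//B3LYP-D3(BJ)/def2-SVP in the gas phase. On the height of this saddle point, the blind forecast of 24.0 kcal/mol for the barrier in electronic energy above the separated molecules at ωB97M-V/def2-TZVP//B3LYP-D3(BJ)/def2-SVP in the gas phase turned out 2.9 kcal/mol too high.

The same saddle point carries other numbers in other kinds of energy. With the zero-point energy comes a barrier that comes to 22.3 kcal/mol above the separated molecules, in electronic energy with zero-point energy at ωB97M-V/def2-TZVP//B3LYP-D3(BJ)/def2-SVP in the gas phase. Enthalpy gives a barrier that comes to 21.6 kcal/mol above the separated molecules, in enthalpy at ωB97M-V/def2-TZVP//B3LYP-D3(BJ)/def2-SVP in the gas phase. The harmonic free energy shows a barrier that comes to 34.1 kcal/mol above the separated molecules, in free energy (harmonic, 1 atm) at ωB97M-V/def2-TZVP//B3LYP-D3(BJ)/def2-SVP in the gas phase. With the low modes after Grimme, the free energy shows a barrier that comes to 34.4 kcal/mol above the separated molecules, in free energy (low modes after Grimme, 1 atm) at ωB97M-V/def2-TZVP//B3LYP-D3(BJ)/def2-SVP in the gas phase. The standard state of a free energy is the fixed reference concentration or pressure at which every species is taken. A molar standard state brings a barrier that comes to 32.2 kcal/mol above the separated molecules, in free energy (harmonic, 1 M) at ωB97M-V/def2-TZVP//B3LYP-D3(BJ)/def2-SVP in the gas phase. Its low-mode counterpart is a barrier that comes to 32.5 kcal/mol above the separated molecules, in free energy (low modes after Grimme, 1 M) at ωB97M-V/def2-TZVP//B3LYP-D3(BJ)/def2-SVP in the gas phase.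

Other levels can be applied to the same geometries. Keeping the structures of the saddle point and of the minima on both sides as B3LYP-D3(BJ)/def2-SVP gave them, the barrier in electronic energy above the separated molecules in the gas phase is 15.0 kcal/mol at B3LYP-D3(BJ)/def2-SVP, 19.8 kcal/mol at M06-2X/6-311+G(d,p), 19.0 kcal/mol at ωB97X-D/def2-SVP, 23.1 kcal/mol at ωB97X-D/def2-TZVP and 21.1 kcal/mol at ωB97M-V/def2-TZVP. Against the geometry's own level, from B3LYP-D3(BJ)/def2-SVP to M06-2X/6-311+G(d,p)//B3LYP-D3(BJ)/def2-SVP the barrier, counted from the separated molecules, rises by 4.8 kcal/mol; both barriers are in electronic energy in the gas phase. Next, from B3LYP-D3(BJ)/def2-SVP to ωB97X-D/def2-SVP//B3LYP-D3(BJ)/def2-SVP the barrier, counted from the separated molecules, rises by 4.0 kcal/mol; both barriers are in electronic energy in the gas phase. Then, from B3LYP-D3(BJ)/def2-SVP to ωB97X-D/def2-TZVP//B3LYP-D3(BJ)/def2-SVP the barrier, counted from the separated molecules, rises by 8.1 kcal/mol; both barriers are in electronic energy in the gas phase.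

The solvent models come last. For acetonitrile, going from the gas phase to a conductor-like polarizable continuum model of acetonitrile at B3LYP-D3(BJ)/def2-SVP, in electronic energy, raises the barrier, counted from the separated molecules, by 1.2 kcal/mol; going from the gas phase to the SMD (solvation model based on density) continuum model of acetonitrile at B3LYP-D3(BJ)/def2-SVP, in electronic energy, moves the barrier, counted from the separated molecules, by 0.0 kcal/mol: the two values count as about the same. For toluene, going from the gas phase to a conductor-like polarizable continuum model of toluene at B3LYP-D3(BJ)/def2-SVP, in electronic energy, moves the barrier, counted from the separated molecules, by 0.7 kcal/mol: the two values count as about the same; going from the gas phase to the SMD (solvation model based on density) continuum model of toluene at B3LYP-D3(BJ)/def2-SVP, in electronic energy, moves the barrier, counted from the separated molecules, by 0.5 kcal/mol: the two values count as about the same.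

The step leads to the ring. It has a reaction energy of -33.2 kcal/mol between the separate, relaxed molecules of the two sides, in electronic energy at ωB97M-V/def2-TZVP//B3LYP-D3(BJ)/def2-SVP in the gas phase. The blind forecast of -26.0 kcal/mol for the reaction energy in electronic energy between the separate, relaxed molecules of the two sides at ωB97M-V/def2-TZVP//B3LYP-D3(BJ)/def2-SVP in the gas phase turned out 7.2 kcal/mol too high. The path has a reaction energy of -29.0 kcal/mol between the minima at the two ends of the path, in electronic energy at ωB97M-V/def2-TZVP//B3LYP-D3(BJ)/def2-SVP in the gas phase. The calculation also gives a reaction energy of -24.6 kcal/mol between the minima at the two ends of the path, in electronic energy at B3LYP-D3(BJ)/def2-SVP in the gas phase.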